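`C1CCC(/[CH:7]=[CH:2]\[CH2:8][O:9][CH:1]=[CH2:6])C1`

Two bonds carry this step. C6-C7 forms, and O9-C8 breaks. The starting molecule is `C1CCC(/[CH:7]=[CH:2]\[CH2:8][O:9][CH:1]=[CH2:6])C1`, in which O9 links the vinyl group at C1 to the methylene carbon C8.

What happens to the bonds in between? As drawn, C6-C1 drops to a single bond and C1-O9 rises to a double bond, so the vinyl ether end becomes an aldehyde. On the other side C2-C7 drops to a single bond and C8-C2 rises to a double bond, so the alkene moves by one position. The product is `C1CCC([C@@H:7]([CH2:6][CH:1]=[O:9])[CH:2]=[CH2:8])C1`, where C7 bears the cyclopentyl ring, the new vinyl group and the chain that ends in the aldehyde.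

What shape do the reacting atoms take at the saddle point? C1, C6, C7, C2, C8 and O9 form a ring of six atoms there, and the calculation finds it as a boat.

On what footing do the energies stand? The saddle point and the minima on both sides were optimised once, and every other level is a single point on those geometries. For all that comes next, the level is B3LYP-D3(BJ)/def2-SVP in the gas phase and the energies are given in electronic energy, unless something else is named; a barrier is counted from the reactant at its lowest located minimum.

How high is the barrier at the level of the geometry, and what do the other levels make of the same saddle point? In the calculation, the barrier in electronic energy above the reactant at its lowest located minimum in the gas phase, always with the saddle point and the minima on both sides as optimised at B3LYP-D3(BJ)/def2-SVP, comes to 32.5 kcal/mol at B3LYP-D3(BJ)/def2-SVP, 30.9 kcal/mol at B3LYP-D3(BJ)/def2-TZVP, 40.2 kcal/mol at M06-2X/6-31G(d), 34.8 kcal/mol at PBE0-D3(BJ)/def2-TZVP and 38.6 kcal/mol at ωB97X-D/def2-TZVP.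

What does the step release? The level of the geometries yields a -15.8 kcal/mol reaction energy in electronic energy between the separate, relaxed molecules of the two sides at B3LYP-D3(BJ)/def2-SVP in the gas phase. With the other basis set comes a -15.0 kcal/mol reaction energy in electronic energy between the separate, relaxed molecules of the two sides at B3LYP-D3(BJ)/def2-TZVP//B3LYP-D3(BJ)/def2-SVP in the gas phase. Next stands a -15.9 kcal/mol reaction energy in electronic energy between the separate, relaxed molecules of the two sides at M06-2X/6-31G(d)//B3LYP-D3(BJ)/def2-SVP in the gas phase. Then there is a -16.0 kcal/mol reaction energy in electronic energy between the separate, relaxed molecules of the two sides at PBE0-D3(BJ)/def2-TZVP//B3LYP-D3(BJ)/def2-SVP in the gas phase. The remaining level has a -17.0 kcal/mol reaction energy in electronic energy between the separate, relaxed molecules of the two sides at ωB97X-D/def2-TZVP//B3LYP-D3(BJ)/def2-SVP in the gas phase.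

How far does each barrier stand from that of the geometry's own level, and in which direction? The levels are taken in the same order. Set against B3LYP-D3(BJ)/def2-SVP, B3LYP-D3(BJ)/def2-TZVP//B3LYP-D3(BJ)/def2-SVP lowers the barrier, counted from the reactant at its lowest located minimum, by 1.6 kcal/mol, both in electronic energy in the gas phase. Set against B3LYP-D3(BJ)/def2-SVP, M06-2X/6-31G(d)//B3LYP-D3(BJ)/def2-SVP raises the barrier, counted from the reactant at its lowest located minimum, by 7.7 kcal/mol, both in electronic energy in the gas phase. Set against B3LYP-D3(BJ)/def2-SVP, PBE0-D3(BJ)/def2-TZVP//B3LYP-D3(BJ)/def2-SVP raises the barrier, counted from the reactant at its lowest located minimum, by 2.3 kcal/mol, both in electronic energy in the gas phase. Set against B3LYP-D3(BJ)/def2-SVP, ωB97X-D/def2-TZVP//B3LYP-D3(BJ)/def2-SVP raises the barrier, counted from the reactant at its lowest located minimum, by 6.1 kcal/mol, both in electronic energy in the gas phase.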